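`C[Si:5](C)(C)[O:1]/[CH:7]=[CH:3]\[CH:6]=[N:8]\c1ccco1`

The reactant carries a trimethylsilyl group on oxygen at one end of a chain of five atoms and a furan ring on nitrogen at the other end. Si5 holds three methyl groups and O1. O1 is bonded to C7, C7 is double-bonded to C3, C3 is singly bonded to C6, and C6 is double-bonded to N8; each of these three carbons bears one hydrogen. N8 is the imine nitrogen, and its remaining bond goes to the furan ring, at the ring carbon next to the ring oxygen. That ring has five atoms and stands outside the labelled chain. Across the C7-C3 double bond, O1 and C6 are drawn cis.

The reaction as drawn is `C[Si:5](C)(C)[O:1]/[CH:7]=[CH:3]\[CH:6]=[N:8]\c1ccco1>>C[Si:5](C)(C)[N:8](c1ccco1)/[CH:6]=[CH:3]\[CH:7]=[O:1]`.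

Reading the two sides atom by atom, reactant and product are isomers. The three methyl groups stay on Si5 and the furan ring stays on N8, so the change is confined to the chain and to the silicon. On the left the silicon stands on O1; on the right it stands on N8. The double bonds have exchanged places as well. The left side runs from oxygen through a single bond to a carbon-carbon double bond, then through a single bond to a carbon-nitrogen double bond. The right side runs from nitrogen through a single bond to a carbon-carbon double bond, then through a single bond to a carbon-oxygen double bond. The product thus has the bond sequence of the reactant read backwards, with the silicon at the nitrogen end. N8 in the product is bonded to three atoms: Si5, C6 and the furan ring carbon. O1 is bonded to C7 alone, and C7, with its one hydrogen, is now an aldehyde carbon. Across the C6-C3 double bond, N8 and C7 are drawn cis.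

Energies are electronic, at B3LYP-D3(BJ)/def2-SVP; the barrier is counted from the minimum at the reactant end of the path; each number in a solvent rests on single points at the gas-phase geometries and is set against the gas phase; 0.5 kcal/mol or less counts as about the same.

The calculation gives the step a barrier of 15.1 kcal/mol in the gas phase.

In kcal/mol, acetonitrile moves the barrier down 0.2 in the conductor-like model and down 0.3 in SMD, toluene down 0.1 and down 0.2: none by more than 0.5, so all four count as about the same as in the gas phase.

The charges are IAO charges.

The labelled atoms are, as drawn, the silicon Si5, the oxygen O1, the nitrogen N8 and the carbons C7, C3 and C6; at them N8-Si5 forms, O1-Si5 breaks, C6-C3 rises to a double bond, C7-O1 rises to a double bond, N8-C6 drops to a single bond and C3-C7 drops to a single bond.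

At the transition state the labelled atoms bear about as much charge, signs aside, as at the reactant end of the path: within 0.10 e.

Take the 8,461 steps computed alike whose labelled atoms bear about as much charge, signs aside, at the transition state, within 0.10 e: in every 100 of them acetonitrile in the conductor-like model lowers the barrier in 54, leaves it about the same in 33 and raises it in 13; this step is among the 33 with about the same barrier; in SMD acetonitrile leaves this step's barrier about the same.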